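`CO[B:8](OC)[C@H:6]1[CH:3]=[CH:2][CH:7]=[C:1]1C1OCCO1>>CO[B:8](OC)[C@@H:3]1[CH:6]=[C:1](C2OCCO2)[CH:7]=[CH:2]1`

`CO[B:8](OC)[C@H:6]1[CH:3]=[CH:2][CH:7]=[C:1]1c1ccncc1>>CO[B:8](OC)[C@@H:3]1[CH:6]=[C:1](c2ccncc2)[CH:7]=[CH:2]1`

The two reactions drawn here belong to one class: read from left to right, each is a [1,5]-sigmatropic shift of a boryl group around a cyclopentadiene ring.

Both reactions share one frame: a five-membered ring of carbon atoms that carries a dimethoxyboryl group, whose boron holds two methoxy groups and one ring carbon. The ring atoms of each reactant run C6, C3, C2, C7, C1 and back to C6. B8 stands on C6, the saturated ring carbon, which also carries one hydrogen, and the ring double bonds are C3-C2 and C7-C1. In both members the B8-C3 bond forms and the B8-C6 bond breaks, so boron passes between two neighbouring ring carbons. In the same step, C6-C1 and C2-C7 each rise to a double bond, while C3-C2 and C7-C1 each drop to a single bond.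

The one group that differs stands on C1. C1 holds neither of the two bonds to boron; it is the direct neighbour of C6 and lies two bonds from C3. In the 1,3-dioxolan-2-yl member the group is a saturated five-membered ring of three carbons and two oxygens, bound through the carbon between the oxygens. In the 4-pyridyl member it is a six-membered ring of five carbons and one nitrogen, bound through the carbon opposite the nitrogen. Each product is an isomer of its reactant, with C3 as the saturated ring carbon bearing boron and one hydrogen.

The geometries come from B3LYP-D3(BJ)/def2-SVP for both levels; a gap is called only where it is larger than 1.0 kcal/mol; either member's barrier starts from the reactant at its lowest located minimum; all barriers here are electronic energies in the gas phase.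

At M06-2X/def2-TZVP the barrier is 15.8 kcal/mol for the 1,3-dioxolan-2-yl member and 13.0 kcal/mol for the 4-pyridyl member: the two lie 2.8 kcal/mol apart, and the 4-pyridyl member has the lower barrier.

The barriers at ωB97M-V/def2-TZVP are 17.4 kcal/mol for the 1,3-dioxolan-2-yl member and 14.4 kcal/mol for the 4-pyridyl member: the two lie 3.0 kcal/mol apart, and the 4-pyridyl member has the lower barrier.

With the change of level the 1,3-dioxolan-2-yl member's barrier moves by +1.6 kcal/mol and the 4-pyridyl member's by +1.4 kcal/mol; the gap, the 4-pyridyl member's barrier less the 1,3-dioxolan-2-yl member's, goes from -2.8 kcal/mol to -3.0 kcal/mol: a move of 0.2 kcal/mol.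

Among 71 counted pairs that 53 reactions of the class form, barriers move by 0.8 kcal/mol in the median, gaps by 0.2 kcal/mol, each taken without its sign; in eight of ten pairs the gap moves by 0.3 kcal/mol at most; counted over the 37 pairs whose gap is called at M06-2X/def2-TZVP: the same order at ωB97M-V/def2-TZVP in 33, the other order in none, too close to call in 4; this pair is among those counted.

Turning to a further pair of the class, the gap at ωB97M-V/def2-TZVP is usually found within 0.3 kcal/mol of the gap at M06-2X/def2-TZVP; a barrier by itself moves by 0.8 kcal/mol in the median, at least twice as far as a gap (0.2 kcal/mol); none of these numbers says how accurate either level is.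

The gap of this pair moves by 0.2 kcal/mol, which lies within the 0.3 kcal/mol that covers eight cases of ten; the pair's order holds: the 4-pyridyl member has the lower barrier at M06-2X/def2-TZVP and at ωB97M-V/def2-TZVP.

How often such an estimate holds was counted on some computed cases of the class; for further cases it may hold less often.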